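`[CH2:9]=[N+:3]=[N-:8].COC(OC)[CH:1]=[C:5](C)C>>COC(OC)[C@@H:1]1[CH2:9][N:3]=[N:8][C:5]1(C)C`

`[CH2:9]=[N+:3]=[N-:8].CC(C)(C)O[CH:1]=[C:5](C)C>>CC(C)(C)O[C@H:1]1[CH2:9][N:3]=[N:8][C:5]1(C)C`

As drawn, from left to right, either reaction is a 1,3-dipolar cycloaddition of a diazo compound to an alkene.

In the dimethoxymethyl member and the tert-butoxy member alike, one partner is diazomethane, a three-atom chain with its methylene carbon C9 bonded to the central nitrogen N3, which is bonded in turn to the terminal nitrogen N8. The other partner in each is a trisubstituted alkene with the double bond C1-C5, where C5 carries two methyl groups and C1 carries one hydrogen and one further group. Two new bonds form in both reactions: C9-C1 at one end of the chain and N8-C5 at the other. C1-C5 drops to a single bond, and C9-N3 drops to a single bond as well. No bond breaks as drawn. The one change between the two reactions is the group on C1, an atom that gains a bond. In the dimethoxymethyl member that group is a carbon on C1 that bears one hydrogen and two methoxy groups; in the tert-butoxy member it is an oxygen bonded to C1 and to a tert-butyl group. Each product is a five-membered ring of C1, C9, N3, N8 and C5, with a double bond between N3 and N8, the two methyl groups on C5, and the changed group on C1.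

The zero of both barriers is the separated molecules; each structure is optimised at B3LYP-D3(BJ)/def2-SVP, and the harmonic frequencies are computed on it at the same level; two barriers that lie 1.0 kcal/mol or less apart count as too close to call; the numbers compared are barriers at B3LYP-D3(BJ)/def2-SVP in the gas phase; the free energies are for 298.15 K, each molecule taken as an ideal gas at 1 atm; from two separated molecules a barrier in free energy also counts the free motion that is lost when the two move as one at the saddle point, which the electronic energy leaves out.

The dimethoxymethyl member comes to a barrier of 13.8 kcal/mol in electronic energy, the tert-butoxy member to one of 17.4 kcal/mol: the two lie 3.6 kcal/mol apart, and the dimethoxymethyl member has the lower barrier.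

In free energy the barrier is 28.0 kcal/mol for the dimethoxymethyl member and 31.0 kcal/mol for the tert-butoxy member: the two lie 3.0 kcal/mol apart, and the dimethoxymethyl member has the lower barrier.

Between electronic energy and free energy the two barriers move by +14.2 kcal/mol (the dimethoxymethyl member) and +13.6 kcal/mol (the tert-butoxy member); taken as the tert-butoxy member's barrier less the dimethoxymethyl member's, the gap is +3.6 kcal/mol in electronic energy and +3.0 kcal/mol in free energy, a move of 0.6 kcal/mol.

Among 144 counted pairs that 164 reactions of the class form, 13.8 kcal/mol is the median size of a barrier's move and 0.6 kcal/mol that of a gap's; eight of ten gaps move by 0.9 kcal/mol or less; of the 120 pairs with a called gap in electronic energy the order is the same in free energy for 116, the other way round for none and too close to call for 4; this pair is one of those counted.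

Where a further pair of the class comes in, the gap in free energy is estimated as the gap in electronic energy, plus or minus 0.9 kcal/mol in eight cases of ten; the barriers themselves move at least twice as far: 13.8 kcal/mol in the median against 0.6 kcal/mol; what is counted is what the change of the kind of energy does to a pair's gap, not the error of the harmonic treatment.

Here the gap moves by 0.6 kcal/mol, which is within the allowance of 0.9 kcal/mol; the dimethoxymethyl member has the lower barrier in electronic energy and in free energy alike: the order holds.

How often such an estimate holds was counted on some computed cases of the class; for further cases it may hold less often.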